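At the reactant end of the path stand the nitrone `C/[CH:1]=[N+:9](/C)[O-:5]` and the aldehyde `CC(C)(Br)[CH:7]=[O:3]`. In the nitrone, C1 carries a hydrogen and a methyl group and is double-bonded to N9. N9 bears a further methyl group and a positive formal charge, and it is joined to O5, which has the negative formal charge. In the aldehyde, C7 carries a hydrogen, is double-bonded to O3 and is joined to a carbon that bears bromine and two methyl groups.

The product drawn for this step is `CC(C)(Br)[C@@H:7]1[O:5][N:9](C)[C@H:1](C)[O:3]1`. This molecule holds a five-membered ring of two carbons, two oxygens and one nitrogen. Around that ring, C1 is joined to O3 and N9, C7 is joined to O3 and O5, and O5 is joined to N9. Two bonds form, C1-O3 and O5-C7. C1-N9 drops to a single bond, and O3-C7 drops to a single bond. The step drawn here, read from left to right, is a 1,3-dipolar cycloaddition of a nitrone to a carbonyl group.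

The atoms to watch are C1 with O3, and O5 with C7. Unless something else is named, an energy here is an electronic energy at B3LYP-D3(BJ)/def2-SVP in the gas phase, and a barrier is counted from the complex of the two partners. By bond order is meant the Wiberg bond order in the IAO basis, by charge the IAO charge. How far apart are these two pairs of atoms near the opening of the stretch in which the bonds change? 2% into the stretch of the path in which the bonds change, the electronic energy at B3LYP-D3(BJ)/def2-SVP in the gas phase stands at 3.4 kcal/mol above the complex of the two partners; C1-O3 is 2.67 Å long (bond order 0.03), O5-C7 is 2.36 Å long (0.10).

The next thing to locate is the saddle point between the two ends. Where does the transition state lie? The transition state lies at 63% of the stretch of the path in which the bonds change.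

That place on the path has a height as well. How high does the transition state stand? The calculation finds a barrier of 16.5 kcal/mol in electronic energy above the complex of the two partners at B3LYP-D3(BJ)/def2-SVP in the gas phase. Beside it stands a barrier of 15.2 kcal/mol in electronic energy above the complex of the two partners at ωB97M-V/def2-TZVP//B3LYP-D3(BJ)/def2-SVP in the gas phase.

The two new contacts can now be read at the saddle point itself. What do C1-O3 and O5-C7 look like there? 63% into the stretch of the path in which the bonds change, the electronic energy at B3LYP-D3(BJ)/def2-SVP in the gas phase stands at 16.5 kcal/mol above the complex of the two partners; C1-O3 is 1.99 Å long (bond order 0.35), O5-C7 is 1.82 Å long (0.51).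

A single measure can also be put on the bond changes at this structure, C1-N9 and O3-C7 among them. How far have they come at the transition state? Judged by how far the bond changes have come at the transition state, 46% on average (under 40% early, over 60% late), the transition state is central; the per cent of the stretch says where it lies on the way, which is another measure. The path runs in one stage.

C1 with O3 and O5 with C7 remain the pairs to read on the far side of the saddle point. What lengths and bond orders do they reach near the close of the stretch? 96% into the stretch of the path in which the bonds change, the electronic energy at B3LYP-D3(BJ)/def2-SVP in the gas phase stands at 1.2 kcal/mol below the complex of the two partners; C1-O3 is 1.55 Å long (bond order 0.82), O5-C7 is 1.50 Å long (0.87).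

At 96% of that stretch the path is not yet at its end: the energy there lies 5.6 kcal/mol above the minimum at the product end of the path. The step as drawn has a reaction energy of -6.8 kcal/mol in electronic energy between the minima at the two ends of the path at B3LYP-D3(BJ)/def2-SVP in the gas phase.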